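`C/[N:8]=[N+:2](\C)[N-:4]C(=O)C(F)(F)F.Cl[C:1]#[CH:6]>>C[N:8]1[N:2](C)[N:4](C(=O)C(F)(F)F)[C:1](Cl)=[CH:6]1`

`COC(=O)[N-:4]/[N+:2](C)=[N:8]/C.Cl[C:1]#[CH:6]>>COC(=O)[N:4]1[N:2](C)[N:8](C)[CH:6]=[C:1]1Cl`

Each of the two reactions drawn here, read from left to right, is a 1,3-dipolar cycloaddition of an azimine to an alkyne.

The single change: the group on N4 is trifluoroacetyl in the trifluoroacetyl member and methoxycarbonyl in the methoxycarbonyl member. Both groups attach through a carbonyl carbon; that carbon carries a trifluoromethyl group in the trifluoroacetyl member and a methoxy group in the methoxycarbonyl member. Everything else in the drawings is shared.

The azimine is a chain of three nitrogens. N8 has a methyl group and a double bond to N2; N2 has a methyl group and the formal plus charge; N4 has the formal minus charge. The alkyne partner is chloroacetylene in both members, with chlorine on C1, hydrogen on C6 and a triple bond between them.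

Two bonds form in both reactions: N8-C6 and N4-C1. N8-N2 drops to a single bond, C6-C1 goes from triple to double, and no bond breaks outright. N4 gains a bond, so the changed group sits directly on a reacting atom.

Each product is a neutral five-membered ring of three nitrogens and two carbons, with the ring double bond between C1 and C6 and the chlorine still on C1.

All barriers here come from one level, B3LYP-D3(BJ)/def2-SVP, in the gas phase; for either member a barrier is the height above the separated molecules; one set of geometries, from B3LYP-D3(BJ)/def2-SVP, serves both kinds of energy, and the harmonic frequencies come from there too; at 1.0 kcal/mol or less a gap counts as too close to call; the free energies are for 298.15 K, each molecule taken as an ideal gas at 1 atm; two freely moving molecules have become one body at the saddle point, which trades translation and rotation for vibration, and the free energy counts this trade where the electronic energy does not.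

In electronic energy the calculation gives 8.3 kcal/mol for the trifluoroacetyl member and 7.1 kcal/mol for the methoxycarbonyl member; between the two lies a gap of 1.2 kcal/mol, the methoxycarbonyl member being the lower.

In free energy, the trifluoroacetyl member has a barrier of 21.0 kcal/mol and the methoxycarbonyl member one of 19.5 kcal/mol; between the two lies a gap of 1.5 kcal/mol, the methoxycarbonyl member being the lower.

With the change of the kind of energy the trifluoroacetyl member's barrier moves by +12.7 kcal/mol and the methoxycarbonyl member's by +12.4 kcal/mol: the gap (the methoxycarbonyl member's barrier less the trifluoroacetyl member's) goes from -1.2 kcal/mol to -1.5 kcal/mol and so moves by 0.3 kcal/mol.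

Across 532 counted pairs of 359 reactions in this class, a barrier's move has a median size of 13.1 kcal/mol, a gap's move one of 0.5 kcal/mol, and eight of ten gaps move by no more than 1.0 kcal/mol; among the 355 pairs with a called gap in electronic energy the order is the same in free energy for 315, the other way round for 1 and too close to call for 39; this pair is one of those counted.

Where a further pair of the class comes in, carry the gap over from electronic energy to free energy unchanged and allow 1.0 kcal/mol, which covers eight cases of ten; the barriers themselves move at least twice as far: 13.1 kcal/mol in the median against 0.5 kcal/mol; these numbers leave aside how near the harmonic treatment comes to the truth.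

The gap of this pair moves by 0.3 kcal/mol, which lies within the 1.0 kcal/mol that covers eight cases of ten; the pair's order holds: the methoxycarbonyl member has the lower barrier in electronic energy and in free energy.

How often such an estimate holds was counted on some computed cases of the class; for further cases it may hold less often.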